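`O=[C:1]1[CH2:4][CH:9]=[C:8](Cl)[C@H:2](c2ccccc2)[O:7]1>>O=[C:1]=[O:7].Cl/[C:8]([CH:9]=[CH2:4])=[CH:2]\c1ccccc1`

`N#CC[C:8]1=[CH:9][CH2:4][C:1](=O)[O:7][C@H:2]1c1ccccc1>>N#CC/[C:8]([CH:9]=[CH2:4])=[CH:2]\c1ccccc1.O=[C:1]=[O:7]`

One class holds both reactions shown: taken from left to right as drawn, either one is a retro-hetero-Diels-Alder loss of carbon dioxide from a 3,6-dihydro-2-pyranone to a diene.

One swap separates the two drawings: the chlorine atom on C8 in the chloro member is a cyanomethyl group in the cyanomethyl member. The bond changes are the same in both, so they go down once for the pair. Left-hand side of each: one molecule, a six-membered ring with one oxygen in it and a phenyl substituent. Round that ring by labels: C1, which carries the carbonyl oxygen, then C4, C9, C8, C2 and O7, with O7 bonded in turn to C1; the ring double bond is C9-C8, and the phenyl group sits on C2. Right-hand side of each: two molecules, carbon dioxide built from C1, O7 and the carbonyl oxygen, and an open-chain diene with C4, C9, C8 and C2 in a row.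

Two bonds are gone on the right: C4-C1 breaks and C2-O7 breaks. C4-C9 rises to a double bond, C8-C2 rises to a double bond, O7-C1 rises to a double bond, and C9-C8 drops to a single bond.

The swapped group sits on C8 on both sides. C8 is itself an atom whose bonds change, through C9-C8 and C8-C2, and it stands next to C2, one end of a broken bond. On the right-hand side C8 is an inner carbon of the diene. In the cyanomethyl member the atom bound to C8 is the methylene carbon, with the cyano group on that methylene.

The four numbers rest on the structures optimised at B3LYP-D3(BJ)/def2-SVP; one definition serves both members: right-hand side less left-hand side, taken between the separate, relaxed molecules of the two sides; what is compared throughout is the electronic reaction energy in the gas phase; reaction energies are ranked with their signs, the more negative being the lower, and not ranked at 1.0 kcal/mol or less apart.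

At B3LYP-D3(BJ)/def2-SVP, -2.1 kcal/mol is computed as the reaction energy of the chloro member, -0.1 kcal/mol as that of the cyanomethyl member, so that the chloro member lies 2.0 kcal/mol lower.

The chloro member's reaction energy at B3LYP-D3(BJ)/def2-TZVP amounts to -8.2 kcal/mol, the cyanomethyl member's to -6.6 kcal/mol; the two differ by 1.6 kcal/mol, with the chloro member the lower.

The cyanomethyl member's reaction energy less the chloro member's equals the energy of an exchange on paper, in which the cyanomethyl member's reaction runs forwards and the chloro member's backwards.

Putting B3LYP-D3(BJ)/def2-TZVP in place of B3LYP-D3(BJ)/def2-SVP shifts the chloro member's reaction energy by -6.1 kcal/mol and the cyanomethyl member's by -6.5 kcal/mol; the difference between the two changes by 0.4 kcal/mol, from +2.0 kcal/mol to +1.6 kcal/mol.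

For this class the count runs over 387 pairs, which draw on 306 reactions: a reaction energy shifts by 6.6 kcal/mol in the median, a difference by 0.3 kcal/mol (sizes only); eight in ten differences change by 0.8 kcal/mol at most; for the 285 pairs that can be ranked at B3LYP-D3(BJ)/def2-SVP, the ranking at B3LYP-D3(BJ)/def2-TZVP is the same in 259, reversed in none and too close to call in 26; that count includes this pair.

For one more pair from the class, the difference at B3LYP-D3(BJ)/def2-TZVP can be put equal to the one at B3LYP-D3(BJ)/def2-SVP, a rule that is off by 0.8 kcal/mol or less eight times out of ten; of the 285 ranked pairs the ranking survives in 259; for a single reaction energy the median shift is 6.6 kcal/mol, two times the difference's 0.3 kcal/mol or more; the accuracy of either level is not what these counts test.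

Held against that rule, this pair's difference changes by 0.4 kcal/mol, within the rule's 0.8 kcal/mol; the chloro member stays the lower member, at B3LYP-D3(BJ)/def2-SVP and at B3LYP-D3(BJ)/def2-TZVP.

How often such an estimate holds was counted on some computed cases of the class; for further cases it may hold less often.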